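In `C[S@:8](=O)[O:3][CH2:2][C:6]#[C:4]c1ccoc1>>C[S:8](=O)(=[O:3])[C:4](c1ccoc1)=[C:6]=[CH2:2]`, the reactant carries a methyl group and a doubly bonded oxygen on sulfur S8, and S8 is tied through O3 to the methylene carbon C2. C2 stands on the triple bond C4-C6, and a furan ring sits on C4.

The step drawn here, read from left to right, is a [2,3] rearrangement of a propargyl sulfinate to an allenyl sulfone.

Which bonds change on the way to `[CH2:2]=[C:6]=[C:4](c1ccoc1)[S:8](C)(=O)=[O:3]`? C4-S8 forms and C2-O3 breaks. C4-C6 drops to a double bond, while C6-C2 and O3-S8 each rise to a double bond.

What does each reacting atom bear in the product? C4 holds the furan ring and the sulfonyl sulfur, C6 is the middle carbon of an allene, and C2 is its methylene end. S8 bears the methyl group and two doubly bonded oxygens.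

Where do the reacting atoms meet? At the saddle point, S8, O3, C2, C6 and C4 form a ring of five atoms.

Gas phase, electronic energies, barriers from the reactant at its lowest located minimum; the geometries come from B3LYP-D3(BJ)/def2-SVP.

The barrier of this step: 35.0 kcal/mol at B3LYP-D3(BJ)/def2-SVP; 28.7 kcal/mol at B3LYP-D3(BJ)/def2-TZVP; the move, -6.3 kcal/mol.

Eight of ten of the 85 steps of its class computed alike show a move between -7.2 kcal/mol and -5.6 kcal/mol, with a median of -6.2 kcal/mol: this step lies inside that span.

For a next step of this class computed alike, add the class's median to its barrier at B3LYP-D3(BJ)/def2-SVP and allow 1.0 kcal/mol either way for the barrier at B3LYP-D3(BJ)/def2-TZVP: in eight of ten cases or more a counted step stayed within the allowance.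

The bare distance between this step's two barriers is 6.3 kcal/mol; with the median added the sum reads 28.8 kcal/mol and misses by 0.1 kcal/mol: within the allowance.

This step is one of the 85 steps counted.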